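At the reactant end of the path the ring is closed. The reaction as drawn is `O=[N+]([O-])c1cccc([C:3]2=[CH:8][CH2:2][S:7][CH:9]=[CH:5]2)c1>>O=[N+]([O-])c1cccc(/[C:3]([CH:8]=[CH2:2])=[CH:5]/[CH:9]=[S:7])c1`.

The ring of the reactant is six-membered. Going round it, one meets C3, C8, C2, S7, C9 and C5. Sulfur S7 is bonded to C9 and to the methylene carbon C2. Double bonds join C3 to C8 and C5 to C9. C2 carries two hydrogens, C8, C9 and C5 carry one each, and C3 bears a phenyl ring with a nitro group in the meta position.

The step drawn here, read from left to right, is a six-electron ring opening of a 2H-thiopyran, in which the bond from sulfur to the saturated ring carbon breaks, to an open-chain thiocarbonyl compound with a cis middle double bond.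

The right-hand side of the drawing is an open chain that runs from C2 through C8, C3 and C5 to C9 and on to S7. C2 is a terminal methylene carbon there, and S7 has C9 as its one neighbour. Read from the two drawings, S7-C2 breaks. S7-C9 rises to a double bond. C2-C8 rises to a double bond, and so does C3-C5. C8-C3 drops to a single bond, and C5-C9 drops to a single bond. Only S7-C2 breaks in the drawing, so that is the bond to follow along the path.

What follows is electronic energy at B3LYP-D3(BJ)/def2-SVP in the gas phase wherever nothing else is named, with each barrier counted from the minimum at the reactant end of the path. By bond order is meant the Wiberg bond order in the IAO basis. Along the path the bonds change in one stage.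

How long is S7-C2 on the way up, and at what energy? 23% of the way along the stretch of the path in which the bonds change the electronic energy at B3LYP-D3(BJ)/def2-SVP in the gas phase lies 14.6 kcal/mol above the minimum at the reactant end of the path; S7-C2 measures 2.19 Å (bond order 0.80).

The atoms to look at next are again S7 and C2. Where on the way does their bond reach the midpoint of its change? S7-C2 is half changed at 46% of the stretch of the path in which the bonds change.

Where does the transition state lie? 68% of that stretch lies before the transition state.

How high is the barrier? The calculation finds a 23.2 kcal/mol barrier above the minimum at the reactant end of the path, in electronic energy at B3LYP-D3(BJ)/def2-SVP in the gas phase. Beside it stands a 31.2 kcal/mol barrier above the minimum at the reactant end of the path, in electronic energy at ωB97M-V/def2-TZVP//B3LYP-D3(BJ)/def2-SVP in the gas phase.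

How far has the breaking bond changed at the transition state? At the transition state the breaking bond stands at 77% of its change in bond order; under 40% counts as early and over 60% as late, so it is late; the per cent of the stretch measures something else, the place on the way.

The bond between S7 and C2 remains to be followed. How long is S7-C2 further along the path, and what is its bond order there? 76% of the way along the stretch of the path in which the bonds change the electronic energy at B3LYP-D3(BJ)/def2-SVP in the gas phase lies 23.2 kcal/mol above the minimum at the reactant end of the path; S7-C2 measures 2.71 Å (bond order 0.22). For the step as a whole, the calculation arrives at a reaction energy of 21.7 kcal/mol between the minima at the two ends of the path, in electronic energy at B3LYP-D3(BJ)/def2-SVP in the gas phase.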